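What can be read off the drawing before any number is asked for? The starting structure is `Oc1ccc([C:3]([O:5][CH2:2][CH:6]=[CH2:4])=[CH2:9])cc1`. C3 bears three things: the ring with the hydroxy group at its far end, the methylene end C9 through a double bond, and the oxygen O5. O5 is joined to the methylene carbon C2, C2 to C6, and C6 to the methylene end C4 through a double bond. C9 and C4 carry only hydrogen. The product is `Oc1ccc([C:3](=[O:5])[CH2:9][CH2:4][CH:6]=[CH2:2])cc1`.

Which bonds have to change? C9-C4 forms. O5-C2 breaks. C3-O5 rises to a double bond, C2-C6 rises to a double bond, C9-C3 drops to a single bond and C6-C4 drops to a single bond. The whole change is `Oc1ccc([C:3]([O:5][CH2:2][CH:6]=[CH2:4])=[CH2:9])cc1>>Oc1ccc([C:3](=[O:5])[CH2:9][CH2:4][CH:6]=[CH2:2])cc1`. At the transition state the reacting atoms form a ring of six atoms, and here lies the fork: that ring can be a chair or a boat. Both paths change the same bonds and reach the same product, and they go by these two names only.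

What would one say from the structures alone? The forecaster reasoned that the chair would stagger the six atoms and would avoid the eclipsing that the boat should bring. The forecaster argued that the aryl group stands at a central position of the array, and it reasoned that this group should help both paths about equally. It thought that the hydroxy group would be too remote to count. With plain methylene ends, the forecaster expected that the chair path would have the lower barrier, by the gap that an undisturbed case of this kind should show.

An energy is now needed, and its convention has to be known beforehand: what follows is electronic energy at ωB97M-V/def2-TZVP on geometries from B3LYP-D3(BJ)/def2-SVP in the gas phase wherever nothing else is named, with each barrier counted from the reactant at its lowest located minimum. On the order of the two barriers, the blind forecast that the chair path would have the lower barrier holds: the barrier in electronic energy above the reactant at its lowest located minimum at ωB97M-V/def2-TZVP//B3LYP-D3(BJ)/def2-SVP in the gas phase on the boat path, 33.7 kcal/mol, is higher than that on the chair path, 29.0 kcal/mol. As for its size, the blind forecast of 6.0 kcal/mol for the gap by which the chair path would lie below the other, both barriers taken in electronic energy above the reactant at its lowest located minimum at ωB97M-V/def2-TZVP//B3LYP-D3(BJ)/def2-SVP in the gas phase, came out 1.3 kcal/mol too large, which counts as a hit.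

How does each path look at its saddle point? The optimised chair structure has 2.31 Å for C9-C4 and 1.86 Å for O5-C2 at the chair transition state. The boat structure has 2.40 Å for C9-C4 and 1.92 Å for O5-C2 at the boat transition state.

How wide is the gap from the common zero? In the calculation the barrier in electronic energy above the reactant at its lowest located minimum at ωB97M-V/def2-TZVP//B3LYP-D3(BJ)/def2-SVP in the gas phase of the boat path lies 4.7 kcal/mol above that of the chair path. The computed verdict is that the chair path is favoured over the boat path, of the paths computed. Does the far side of the reaction tell the paths apart? The product being one and the same, the reaction energy in electronic energy between the separate, relaxed molecules of the two sides at ωB97M-V/def2-TZVP//B3LYP-D3(BJ)/def2-SVP in the gas phase on the chair path, -22.3 kcal/mol, and that on the boat path, -22.3 kcal/mol, are about the same.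

What, then, sets the two saddle points apart? To speak of how far a bond has come, a convention is needed: bond orders are Wiberg bond orders in the IAO basis and charges are IAO charges, at B3LYP-D3(BJ)/def2-SVP. On position along the path, the transition state is central in both paths. For the boat alone there is a statement on the two bonds: at the boat transition state, C9-C4 is less advanced than O5-C2. Do the charges differ? By the computed values the two paths are about the same in the charge on C9, the charge on O5, the charge on C2 and the charge on C4, all at the transition state. That leaves the lengths. For the breaking bond, O5-C2 at the boat transition state, 1.92 Å, is longer than that bond at the chair transition state, 1.86 Å. For the forming bond, C9-C4 at the boat transition state, 2.40 Å, is longer than that bond at the chair transition state, 2.31 Å.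

Does the gap hang on the level chosen? At the geometry's own level, the barrier in electronic energy above the reactant at its lowest located minimum at B3LYP-D3(BJ)/def2-SVP in the gas phase on the boat path, 27.7 kcal/mol, is higher than that on the chair path, 23.8 kcal/mol.

How does the C9-C4 distance at the transition state go with the barrier in this pair?

In this pair the lower barrier in electronic energy above the reactant at its lowest located minimum at ωB97M-V/def2-TZVP//B3LYP-D3(BJ)/def2-SVP in the gas phase goes with the shorter C9-C4 distance at the transition state.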